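Take this reaction and read the groups off it before anything else: `Fc1ccccc1-[c:7]1[cH:3][cH:1][c:2]([O:11][CH2:10][CH:5]=[CH2:4])[cH:8][cH:12]1>>Fc1ccccc1[C:7]1=[CH:3][C@@H:1]([CH2:4][CH:5]=[CH2:10])[C:2](=[O:11])[CH:8]=[CH:12]1`. What sits on the reacting atoms? O11 joins C2 of a benzene ring to a three-carbon allyl chain, which runs from C10 through C5 to the methylene end C4. Which groups stand next to C2? Its two ring neighbours are C1 and C8, and each carries a hydrogen. Across the ring from C2 stands C7, and C7 bears the fluorophenyl group, with its fluorine ortho to the bond between the two rings.

Now you compare the two sides. Where does the chain end up? In the product, C4 is attached to C1, and C10 is a methylene end with no oxygen on it. So C1-C4 forms and O11-C10 breaks. The chain has passed from the oxygen to a neighbouring ring carbon, and it is joined by its opposite end.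

What must the other bonds do? O11 is now a ketone oxygen, so C2-O11 rises to a double bond and C1-C2 drops to a single bond. In the chain, C10-C5 rises to a double bond and C5-C4 drops to a single bond. In the ring, C1-C3 drops to a single bond, C3-C7 rises to a double bond and C12-C8 rises to a double bond. C1 now carries four single bonds, to its hydrogen, to C4, to C2 and to C3. The product is a cyclohexadienone, and the fluorophenyl group is still on C7.

What shape do these changes take at the saddle point? In the calculation, C1, C2, O11, C10, C5 and C4 form a ring of six atoms in a chair, and C3, C7, C8 and C12 lie outside it. And how high is that saddle point?

Each number in a solvent rests on single points at the gas-phase geometries, in electronic energy at B3LYP-D3(BJ)/def2-SVP, and is set against the gas phase; the barrier is counted from the minimum at the reactant end of the path; up to 0.5 kcal/mol counts as about the same. The calculation finds a barrier of 33.6 kcal/mol in the gas phase. In acetonitrile the conductor-like model lowers the barrier by 1.5 kcal/mol and SMD lowers it by 0.9 kcal/mol. In toluene the conductor-like model lowers the barrier by 0.8 kcal/mol and SMD lowers it by 0.5 kcal/mol: the second counts as about the same as in the gas phase. In the conductor-like model the barrier comes out 0.7 kcal/mol lower in acetonitrile than in toluene. The charges are IAO charges. The labelled atoms are the ring carbons C1, C2, C3, C7, C8 and C12, the oxygen O11 and the chain carbons C10, C5 and C4, and at them C1-C4 forms, O11-C10 breaks, C2-O11, C10-C5, C3-C7 and C12-C8 rise to double bonds, and C1-C2, C5-C4 and C1-C3 drop to single bonds. At the transition state the labelled atoms bear 0.22 e more charge, signs aside, than at the reactant end of the path. In every 100 steps computed alike whose labelled atoms bear over 0.10 e more charge, signs aside, at the transition state, acetonitrile in the conductor-like model lowers the barrier in 64, raises it in 16 and leaves it about the same in 20: this step belongs to the 64 with the lower barrier; in SMD acetonitrile lowers this step's barrier.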